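Let us put the reactant on the board, `O[C:2](OC[CH:4]=[CH2:3])([NH2:8])[CH3:6]`, and read what sits where. C2 is a saturated carbon with four different neighbours: a hydroxyl group, the amino nitrogen N8, the methyl carbon C6 and an ether oxygen. That oxygen is bonded to a methylene group, the methylene group is bonded to C4, and C4 is doubly bonded to the terminal methylene carbon C3. H6 is one of the hydrogens on C6. The product is `O[C:2](OC[CH:4]([CH3:3])[NH2:8])=[CH2:6]`. N8 now sits on C4, the former H6 sits on C3, which has become a methyl group, and C2 keeps both of its oxygens.

We can write down the bookkeeping from the two drawings alone. C4-N8 forms and C3-H6 forms. C2-N8 breaks and C6-H6 breaks. C2-C6 rises to a double bond, and C4-C3 drops to a single bond. The six reacting atoms, C2, N8, C4, C3, H6 and C6, make up the ring of the transition state.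

What would one say from the structures alone? A forecaster who saw only these drawings reasoned that nothing weakens the methyl carbon-hydrogen bond or the carbon-nitrogen bond at C2, so both cleavages should be costly and the barrier should be high; that premise is mistaken for the carbon-nitrogen bond, whose cleavage the lone pairs of the two oxygens on C2 can assist. The forecaster argued that the product exchanges its alkene for a poorer double bond at a carbon bearing two oxygens, so the transition state would be late. The forecaster thought that the lone pair on N8 could start to bond to C4, and that the methyl hydrogen would move only once C2 had taken on cationic character. The forecaster concluded that C4-N8 would change before C6-H6, and that the path would run in two stages through a single transition state.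

Now we walk the path itself, and we need two conventions on the board beforehand. On the bonds: by bond order is meant the Wiberg bond order in the IAO basis, by charge the IAO charge. On the energies: energies are given in electronic energy at B3LYP-D3(BJ)/def2-SVP in the gas phase, unless something else is named, and a barrier is counted from the minimum at the reactant end of the path.

Our opening stop is a point where we look at the nitrogen between its two carbons and at H6 between its two carbons. In the calculation, 26% into the stretch of the path in which the bonds change, the electronic energy at B3LYP-D3(BJ)/def2-SVP in the gas phase stands at 49.1 kcal/mol above the minimum at the reactant end of the path; C3-H6 is 2.17 Å long (bond order 0.05), C4-N8 is 1.76 Å long (0.49), C6-H6 is 1.11 Å long (0.89), C2-N8 is 1.48 Å long (0.92). We read the two bonds to nitrogen side by side there, and then the two bonds to H6.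

Where do the individual bonds pass their midpoints? For the new nitrogen bond, C4-N8 is half changed at 27% of the stretch of the path in which the bonds change. For the hydrogen leaving the methyl group, C6-H6 is half changed at 55% of that stretch, and along the path C6-H6 and C3-H6 change together. The old nitrogen bond is still to be placed: C2-N8 is half changed at 76% of the stretch of the path in which the bonds change.

The blind forecast that C4-N8 would change before C6-H6 along the path holds: along the path C6-H6 lags behind C4-N8.

Next we go to the top of the profile and ask where H6 stands between C6 and C3, and what N8 still has of C2. At that point, 55% into the stretch of the path in which the bonds change, the electronic energy at B3LYP-D3(BJ)/def2-SVP in the gas phase stands at 67.0 kcal/mol above the minimum at the reactant end of the path; C3-H6 is 1.51 Å long (bond order 0.44), C4-N8 is 1.54 Å long (0.87), C6-H6 is 1.43 Å long (0.49), C2-N8 is 1.58 Å long (0.77). This is the saddle point itself, for the transition state lies at 55% of the stretch of the path in which the bonds change. About its position, the blind forecast that the transition state would be late does not hold: judged by how far the bond changes have come, the transition state is central.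

How many stages does the path show once all four bonds are followed through? On that count, the forecast that the path would run in two stages does not hold: along the path the bonds change in one stage.

That leaves the height of the climb. The optimised path has a barrier in electronic energy above the minimum at the reactant end of the path at B3LYP-D3(BJ)/def2-SVP in the gas phase that comes to 67.0 kcal/mol. Single points on the same geometries yield a barrier in electronic energy above the minimum at the reactant end of the path at ωB97M-V/def2-TZVP//B3LYP-D3(BJ)/def2-SVP in the gas phase that comes to 68.8 kcal/mol. As to the height, the blind forecast of 58.0 kcal/mol for the barrier in electronic energy above the minimum at the reactant end of the path at B3LYP-D3(BJ)/def2-SVP in the gas phase lies 9.0 kcal/mol under the calculated value.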